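`[CH2:4]=[S+:1][O-:6].c1coc([C:5]#[CH:9])n1>>c1coc([C:5]2=[CH:9][O:6][S:1][CH2:4]2)n1`

`N#CC[C:4](CC#N)=[S+:1][O-:6].c1coc([C:5]#[CH:9])n1>>N#CC[C:4]1(CC#N)[S:1][O:6][CH:9]=[C:5]1c1ncco1`

The two reactions drawn here belong to one class: read from left to right, each is a 1,3-dipolar cycloaddition of a sulfine (a thiocarbonyl oxide) to an alkyne.

The single change between the two structures sits on C4 of the sulfine: the hydrogen member carries two hydrogen atoms there, the cyanomethyl member two cyanomethyl groups. Each cyanomethyl group is bound to C4 through its methylene carbon, and the cyano group is attached to that methylene carbon. C4 is a reacting atom, so the changed groups stand directly on an atom that gains a bond. Everything else is the same in both members. In the sulfine, C4 is double-bonded to S1, which bears a formal positive charge, and S1 is bonded to O6, which bears a formal negative charge. The partner is a terminal alkyne: C5 and C9 share a triple bond, C9 carries a hydrogen atom, and C5 carries an oxazole ring, attached through the ring carbon that lies between the nitrogen and the oxygen. Two bonds form, C4-C5 and O6-C9. C4-S1 drops to a single bond, and C5-C9 becomes a double bond. Each product is a neutral five-membered ring running C4, S1, O6, C9, C5. The oxazole ring stays on C5, and C4 keeps its two hydrogen atoms or its two cyanomethyl groups.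

All barriers here come from one level, B3LYP-D3(BJ)/def2-SVP, in the gas phase; no lower barrier is named where the two lie within 1.0 kcal/mol; the two barriers have one kind of zero: the separated molecules; both kinds of energy are asked on one set of geometries, optimised at B3LYP-D3(BJ)/def2-SVP, with the harmonic frequencies from there; a free energy here means 298.15 K and an ideal gas at 1 atm for every molecule; at the saddle point the two molecules move as one: of two molecules' translation and rotation only one molecule's is left, and the free energy counts that loss where the electronic energy does not.

In electronic energy the barrier is 8.6 kcal/mol for the hydrogen member and 5.9 kcal/mol for the cyanomethyl member, a gap of 2.7 kcal/mol with the cyanomethyl member as the lower.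

The barriers in free energy are 22.0 kcal/mol for the hydrogen member and 20.2 kcal/mol for the cyanomethyl member; the cyanomethyl member's is the lower by 1.8 kcal/mol.

Going from electronic energy to free energy, the barrier of the hydrogen member moves by +13.4 kcal/mol, that of the cyanomethyl member by +14.3 kcal/mol; taken as the cyanomethyl member's barrier less the hydrogen member's, the gap is -2.7 kcal/mol in electronic energy and -1.8 kcal/mol in free energy, a move of 0.9 kcal/mol.

Across 562 counted pairs of 457 reactions in this class, a gap moves by 0.4 kcal/mol in the median where a barrier moves by 13.5 kcal/mol (sizes alone), and by 0.7 kcal/mol or less in eight pairs of ten; of the 276 pairs whose gap is called in electronic energy, the order is kept in free energy by 221, turned round by none and too close to call for 55; this pair is among those counted.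

If a further pair of this class is in question, the gap in electronic energy carries over to free energy as it is, within 0.7 kcal/mol in eight cases of ten; a single barrier is another matter: its median move, 13.5 kcal/mol, is at least twice the gap's, 0.4 kcal/mol; the 0.7 kcal/mol comes from the spread of the gaps' moves and holds nothing of the error of the harmonic treatment.

This pair's gap moves by 0.9 kcal/mol, beyond the 0.7 kcal/mol that eight of ten keep; the cyanomethyl member has the lower barrier in electronic energy and in free energy alike: the order holds.

How often such an estimate holds was counted on some computed cases of the class; for further cases it may hold less often.

A basis as small as def2-SVP describes oxidised sulfur poorly. Outside that comparison, on the same geometries, the more reliable ωB97M-V/def2-TZVP gives electronic barriers of 18.5 kcal/mol for the hydrogen member and 17.3 kcal/mol for the cyanomethyl member. In free energy, by the same corrections as above, they become 31.9 kcal/mol for the hydrogen member and 31.6 kcal/mol for the cyanomethyl member, so there the two barriers are too close to rank.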